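The forecaster had the drawn structures, the list of bonds that change, and the method to be used. It had no energy and no geometry from the calculation. What it could see was `[O:7]=[CH:5][N:6]1CC[CH2:8]1`, a four-membered ring whose nitrogen N6 carries a formyl group. The products are `[H][H]`, `[CH:8]1=[N:6]CC1` and `[C-:5]#[O+:7]`. To get there, the formyl hydrogen H5 and the ring hydrogen H8 on C8 have to meet, and H5-H8 forms. C5-H5 breaks, C8-H8 breaks, and C5-N6 breaks. The reacting atoms H8, C8, N6, C5 and H5 close a ring of five atoms at the transition state.

The forecaster reasoned that three bonds breaking against a single new bond would demand a great deal of reorganization in one go. It reasoned that the new bond between the two hydrogens would pay back only once they were close, and that both bonds from carbon to hydrogen would by then have to be stretched already. The forecaster thought that the amide bond C5-N6 would be stiff and that the amide would sit low in energy. It reasoned, mistakenly, that nothing on C8 would help to loosen H8, though the nitrogen N6 on that carbon does weaken the C-H bond somewhat. The forecaster therefore expected a very high barrier. The forecaster argued that one bond forming, three breaking and an awkward small-ring imine on the product side should put the saddle point about midway. It pictured C8-H8 as stretched and H5-H8 as still some way from its final length, and that made a central transition state its guess.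

Now the geometry of the saddle point. The calculation gives 0.89 Å for H5-H8 and 1.67 Å for C5-H5 and 1.76 Å for C8-H8 and 1.73 Å for C5-N6 at the transition state. For reference, the starting molecule has C8-H8 at 1.10 Å at the reactant end of the path, and the free dihydrogen has H5-H8 at 0.76 Å at the product end of the path. The motion over the top has a single imaginary frequency of 813i cm-1, and of the stretching of the four forming and breaking bonds in the imaginary mode, C8-H8 makes up 53%.

How far each bond has gone needs a word on bookkeeping: the bond orders are of Wiberg's kind, in the IAO basis and the charges are IAO charges, at B3LYP-D3(BJ)/def2-SVP. On that count, C8-H8 has made 74% of its change in bond order at the transition state, and H5-H8 has made 64% of its change in bond order. For the amide bond, C5-N6 has made 48% of its change in bond order. Over the set, on average the four forming and breaking bonds stand at 64% of their change in bond order. As for the course of the whole event, the path runs in one stage.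

Then the energies, with the convention stated once: unless something else is named, an energy here is an electronic energy at M06-2X/def2-TZVP on geometries from B3LYP-D3(BJ)/def2-SVP in the gas phase, and a barrier is counted from the minimum at the reactant end of the path. The calculation gives a barrier of 88.5 kcal/mol in electronic energy above the minimum at the reactant end of the path at M06-2X/def2-TZVP//B3LYP-D3(BJ)/def2-SVP in the gas phase. Across the step it gives a reaction energy of 47.1 kcal/mol in electronic energy between the minima at the two ends of the path at M06-2X/def2-TZVP//B3LYP-D3(BJ)/def2-SVP in the gas phase.

That leaves the guesses, one at a time. On the height of the climb, the blind forecast of 80.0 kcal/mol for the barrier in electronic energy above the minimum at the reactant end of the path at M06-2X/def2-TZVP//B3LYP-D3(BJ)/def2-SVP in the gas phase came out 8.5 kcal/mol too low. On the ring hydrogen's bond, the blind forecast of 1.45 Å for C8-H8 at the transition state came out 0.31 Å too short. On the new bond between the hydrogens, the forecast of 1.05 Å for H5-H8 came out 0.16 Å too long. On where the saddle point lies along the way, the blind forecast that the transition state would be central does not hold: the saddle point is late.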